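The bonds to be made and broken are named by the labels in `N#Cc1ccc([CH2:7][CH2:4][O:6][CH:2]=[O:3])cc1>>N#Cc1ccc([CH:7]=[CH2:4])cc1.[O:6]=[CH:2][OH:3]`. H7-O3 forms, H7-C7 breaks and C4-O6 breaks. H7 leaves C7 and ends on O3, the carbonyl oxygen of the ester group, while C4 parts from the ester oxygen O6. The drawn structures also show changes in bonds that remain: C7-C4 rises to a double bond, O6-C2 rises to a double bond, and C2-O3 drops to a single bond. The aryl ring bearing the cyano group stands on C7. As drawn, from left to right, this step is an ester pyrolysis (syn elimination of an acid from a carboxylic or carbonic ester).

At the transition state the reacting atoms form a ring of six atoms: H7, C7, C4, O6, C2 and O3. What is open is how high that saddle point lies, and what is meant by its height. What number does each kind of energy produce? How far do other levels of theory move it on the same geometries? And where does the path end, relative to its start?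

Barriers are counted from the reactant at its lowest located minimum; unless something else is named they are given in electronic energy, in the gas phase, at ωB97M-V/def2-TZVP//B3LYP-D3(BJ)/def2-SVP. The calculation gives the step a 49.4 kcal/mol barrier in electronic energy above the reactant at its lowest located minimum at ωB97M-V/def2-TZVP//B3LYP-D3(BJ)/def2-SVP in the gas phase. That figure is the bare electronic energy, the starting point for the other kinds. Zero-point energy is the next term to enter, and with it the step has a 44.6 kcal/mol barrier in electronic energy with zero-point energy above the reactant at its lowest located minimum at ωB97M-V/def2-TZVP//B3LYP-D3(BJ)/def2-SVP in the gas phase. Enthalpy comes next, with a 44.6 kcal/mol barrier in enthalpy above the reactant at its lowest located minimum at ωB97M-V/def2-TZVP//B3LYP-D3(BJ)/def2-SVP in the gas phase. Free energy then brings a 45.2 kcal/mol barrier in free energy (harmonic, 1 atm) above the reactant at its lowest located minimum at ωB97M-V/def2-TZVP//B3LYP-D3(BJ)/def2-SVP in the gas phase. Going from electronic energy to free energy (harmonic, 1 atm) at B3LYP-D3(BJ)/def2-SVP in the gas phase lowers the barrier, counted from the reactant at its lowest located minimum, by 4.2 kcal/mol. The other standard state gives a 45.2 kcal/mol barrier in free energy (harmonic, 1 M) above the reactant at its lowest located minimum at ωB97M-V/def2-TZVP//B3LYP-D3(BJ)/def2-SVP in the gas phase.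

The treatment of low modes after Grimme places each vibration's entropy between that of a harmonic oscillator and that of a free rotor, closer to the rotor the softer the vibration, and keeps zero-point energy and enthalpy harmonic. On that treatment the step shows a 44.8 kcal/mol barrier in free energy (low modes after Grimme, 1 atm) above the reactant at its lowest located minimum at ωB97M-V/def2-TZVP//B3LYP-D3(BJ)/def2-SVP in the gas phase. With the other standard state it shows a 44.8 kcal/mol barrier in free energy (low modes after Grimme, 1 M) above the reactant at its lowest located minimum at ωB97M-V/def2-TZVP//B3LYP-D3(BJ)/def2-SVP in the gas phase.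

The geometries now stay as they are, while the level of the energy evaluation varies. What does each level give? On the geometries optimised at B3LYP-D3(BJ)/def2-SVP, the saddle point's and those of the minima on both sides, the barrier in electronic energy above the reactant at its lowest located minimum in the gas phase comes to 44.8 kcal/mol at B3LYP-D3(BJ)/def2-SVP, 48.1 kcal/mol at B3LYP/6-31G(d), 44.8 kcal/mol at B3LYP-D3(BJ)/def2-TZVP, 45.7 kcal/mol at PBE0-D3(BJ)/def2-TZVP and 49.4 kcal/mol at ωB97M-V/def2-TZVP. Each of these can be set beside the level of the geometries itself. Set against B3LYP-D3(BJ)/def2-SVP, B3LYP/6-31G(d)//B3LYP-D3(BJ)/def2-SVP raises the barrier, counted from the reactant at its lowest located minimum, by 3.3 kcal/mol, both in electronic energy in the gas phase. In the same comparison, set against B3LYP-D3(BJ)/def2-SVP, B3LYP-D3(BJ)/def2-TZVP//B3LYP-D3(BJ)/def2-SVP moves the barrier, counted from the reactant at its lowest located minimum, by 0.0 kcal/mol, which counts as about the same, both in electronic energy in the gas phase. Lastly, set against B3LYP-D3(BJ)/def2-SVP, PBE0-D3(BJ)/def2-TZVP//B3LYP-D3(BJ)/def2-SVP moves the barrier, counted from the reactant at its lowest located minimum, by 0.9 kcal/mol, which counts as about the same, both in electronic energy in the gas phase.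

What remains is where the step leads: to `C=Cc1ccc(C#N)cc1` and `O=CO`. The path ends with a reaction energy of 8.2 kcal/mol in electronic energy between the minima at the two ends of the path at B3LYP-D3(BJ)/def2-SVP in the gas phase. The calculation also finds a reaction energy of 9.1 kcal/mol in electronic energy between the minima at the two ends of the path at ωB97M-V/def2-TZVP//B3LYP-D3(BJ)/def2-SVP in the gas phase.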